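I start with what is drawn. One reactant is `[H]/[O+:1]=[C-:4]\C(C)C(N)N`. C4 carries a formal negative charge and O1 a formal positive charge, and the two are drawn with a double bond between them. O1 bears a hydrogen. On the other side, C4 is joined to a carbon that holds a methyl group and a further carbon with two amino groups. The other reactant is `[H][H]`, two hydrogen atoms and nothing else.

Now the product, `CC(C(N)N)[CH2:4][OH:1]`. C4 holds both Ha and Hb there. O1 is a plain hydroxyl oxygen, singly bonded to C4. The side chain is as it was. I write down the changes. C4-Ha forms. C4-Hb forms. Ha-Hb breaks. C4-O1 drops to a single bond. Both new bonds go to the same carbon, so C4, Ha and Hb make a ring of three atoms, and O1 stays outside that ring.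

My questions. How high is the climb? Where on the path does the transition state lie? Do the two hydrogens arrive at C4 in the same way, or does one of them come closer than the other? How much of the hydrogen molecule is left at the top? Is there any stop on the way?

I fix my terms, and then I walk. For the bonds, by bond order is meant the Wiberg bond order in the IAO basis, by charge the IAO charge. For the energies, the level is B3LYP-D3(BJ)/def2-SVP in the gas phase and the energies are given in electronic energy, unless something else is named; a barrier is counted from the complex of the two partners.

I pick a point on the reactant side of the path. There are three things to look at: the two distances from C4 to the hydrogens, and the distance between the hydrogens. 25% into the stretch of the path in which the bonds change, the electronic energy at B3LYP-D3(BJ)/def2-SVP in the gas phase stands at 5.2 kcal/mol above the complex of the two partners; C4-Ha is 1.73 Å long (bond order 0.17), C4-Hb is 2.42 Å long (0.14), Ha-Hb is 0.81 Å long (0.82).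

Next I want the top itself. In the calculation, the transition state lies at 58% of the stretch of the path in which the bonds change. I look at the same three bonds there. 58% into the stretch of the path in which the bonds change, the electronic energy at B3LYP-D3(BJ)/def2-SVP in the gas phase stands at 11.7 kcal/mol above the complex of the two partners; C4-Ha is 1.26 Å long (bond order 0.59), C4-Hb is 1.99 Å long (0.46), Ha-Hb is 1.01 Å long (0.36). As for where this saddle point stands between the two ends, judged by how far the bond changes have come, the transition state is central.

Now the question of the two hydrogens and the bond between them. I compare the bond that breaks with each bond that forms. For one pair, at the transition state, Ha-Hb and C4-Ha are about equally far along. For the other pair, at the transition state, C4-Hb is less advanced than Ha-Hb. The halfway marks can be set side by side: C4-Ha is half changed at 51% of the stretch of the path in which the bonds change, Ha-Hb is half changed at 51% of that stretch, and C4-Hb is half changed at 59% of that stretch.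

Is there a stop on the way? On this the computed path is clear: the path runs in one stage.

Now the height. The path's own top gives an 11.7 kcal/mol barrier in electronic energy above the complex of the two partners at B3LYP-D3(BJ)/def2-SVP in the gas phase. A single-point energy on the same geometries yields an 18.7 kcal/mol barrier in electronic energy above the complex of the two partners at ωB97M-V/def2-TZVP//B3LYP-D3(BJ)/def2-SVP in the gas phase.

One thing is left. I go to the product end and look at Hb, at its distance to C4 and at its distance to Ha. 93% into the stretch of the path in which the bonds change, the electronic energy at B3LYP-D3(BJ)/def2-SVP in the gas phase stands at 14.2 kcal/mol below the complex of the two partners; C4-Ha is 1.09 Å long (bond order 0.92), C4-Hb is 1.66 Å long (0.77), Ha-Hb is 1.54 Å long (0.01).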